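How high a barrier stands in front of this ring closure? The reaction as drawn is `[nH]1c(c(C(=O)N(c2c(Cl)ccc([c:7]2)C(N)=O)C[CH:9]=[CH2:6])cc2cnc(OC)nc21)=O>>[nH]1c(=O)c(C(N2C[CH:9][CH2:6][c:7]3c(C(N)=O)ccc(Cl)c23)=O)cc2c1nc(OC)nc2`.

Which bonds have to form and which have to break? On the left, C7 is a carbon of the benzene ring that carries no hydrogen and no substituent, and the unpaired electron sits there. One neighbour of C7 bears the carboxamide group. The other neighbour bears the amide nitrogen, and the next ring carbon beyond that one bears the chlorine. The same nitrogen carries the allyl group, whose double bond joins C9 to the terminal carbon C6. On the right, C6-C7 is a new bond and C6-C9 falls to a single bond. The drawn structures show no bond breaking, and the unpaired electron now sits on C9.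

The reaction is a six-membered ring closure by an aryl radical on an allyl group.

How far apart are C6 and C7 in the transition structure, and what has become of C6-C9 there? The optimised structure shows C6-C7 at 2.41 Å at the saddle and a C6-C9 distance of 1.34 Å at the transition state. What do these values stand against? The drawn double bond comes out with a C6-C9 length of 1.32 Å at the start of the path. The drawn single bonds of the product come out with C6-C7 measuring 1.51 Å at the path's end and a C6-C9 distance of 1.49 Å at the path's end.

That leaves the energy. For the energies, gas-phase electronic energy is meant, measured from the reactant-side minimum. Behind both energies and geometries stands a neural network potential named OrbMol v2.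

How high is the climb to the transition state? The calculation finds a barrier of 1.3 kcal/mol. And where does the step end? The ring closure comes with a -41.3 kcal/mol reaction energy between the two end minima. The path was traced from a single initial conformer. The potential aims to copy ωB97M-V in def2-TZVPD.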